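Start with the groups you can read off the drawing: an amino group and a methyl group stand on one carbon, and a carboxylic acid stands one methylene along from it: `O[C:8](C[CH:5]([NH2:9])[CH3:6])=[O:7]>>[H]/[N:9]=[CH:5]/C[C:8](O)([OH:7])[CH3:6]`. A class here gathers steps in which the same bonds change; in this step a carbon-carbon bond forms, a hydrogen-oxygen bond forms, a carbon-carbon bond breaks, a hydrogen-nitrogen bond breaks, a carbon-nitrogen single bond becomes a double bond and a carbon-oxygen double bond becomes a single bond; its fellow members are steps that start from one molecule, from a public data set, recomputed here. Membership goes by the changing bonds and by which of them share an atom, not by what else the molecule bears; the largest member has 10 non-hydrogen atoms.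

What is the reactant? It is a beta-amino acid. C5 bears N9, the methyl carbon C6, one hydrogen and the methylene that links it to C8. C8 is the acid carbon, with a hydroxyl group and the carbonyl oxygen O7. N9 carries two hydrogens, and H9 is one of them.

Which bonds change, and between which atoms? The methyl carbon C6 moves from C5 to C8: C6-C5 breaks and C8-C6 forms. H9 moves from nitrogen to oxygen: N9-H9 breaks and O7-H9 forms. C5-N9 rises to a double bond, and C8-O7 drops to a single bond.

What do the reacting atoms form at the saddle point? C5, C6, C8, O7, H9 and N9 make a ring of six atoms.

And what is new in the product? It has an imine at C5 and N9, whose nitrogen bears one hydrogen, and a geminal diol at C8, which also bears the methyl group C6.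

Geometries from B3LYP-D3(BJ)/def2-SVP; on them electronic energies in the gas phase, barriers from the minimum at the reactant end of the path. 78.7 kcal/mol at B3LYP-D3(BJ)/def2-SVP, 83.2 kcal/mol at ωB97M-V/def2-TZVP: this step's barrier moves by +4.5 kcal/mol between the two. Among the 60 steps of its class computed alike the median move is +4.8 kcal/mol; between +2.3 kcal/mol and +8.0 kcal/mol lie eight of ten: this step lies inside that span. Take the barrier at B3LYP-D3(BJ)/def2-SVP of a next step computed alike and add the median of its class; the barrier at ωB97M-V/def2-TZVP should lie within 3.2 kcal/mol of that: in the class itself that held for eight of ten or more of the steps. Taken as it is, this step's barrier at B3LYP-D3(BJ)/def2-SVP misses the one at ωB97M-V/def2-TZVP by 4.5 kcal/mol; the sum with the median, 83.5 kcal/mol, is 0.3 kcal/mol off, within the allowance. This step is one of the 60 steps counted.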